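`C[C:2](=[CH2:5])[C:1](F)=[CH2:9].COC[CH:4]=[O:7]>>COC[C@H:4]1[CH2:9][C:1](F)=[C:2](C)[CH2:5][O:7]1`

`C[C:2](=[CH2:5])[C:1](F)=[CH2:9].C[CH:4]=[O:7]>>C[C:2]1=[C:1](F)[CH2:9][C@H:4](C)[O:7][CH2:5]1`

Each of the two reactions drawn here, read from left to right, is a hetero-Diels-Alder reaction of a diene with a heterodienophile.

The methoxymethyl member and the methyl member start from one diene, with the carbon chain C5, C2, C1, C9: double bonds join C5 to C2 and C1 to C9, a single bond joins C1 to C2, fluorine sits on C1 and a methyl group on C2. Each member's second molecule is an aldehyde, with carbon C4 double-bonded to oxygen O7 and carrying one hydrogen. In each reaction two bonds form: C9-C4 joins a diene end to the aldehyde carbon, and C5-O7 joins the other diene end to the aldehyde oxygen. No bond breaks in either member. C9-C1, C2-C5 and C4-O7 each drop to a single bond, and C1-C2 rises to a double bond. The one group that is changed stands directly on C4, an atom that gains a bond: the aldehyde of the methoxymethyl member is methoxyacetaldehyde, with a methoxymethyl group on C4, and that of the methyl member is acetaldehyde, with a methyl group on C4. Each product has a six-membered ring of O7, C4, C9, C1, C2 and C5. Its ring double bond joins C1 and C2, which keep the fluorine and the methyl group, and C4 is a stereocentre bearing the changed group.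

Every barrier below is an electronic energy in the gas phase; the energies at both levels rest on the geometries optimised at B3LYP-D3(BJ)/def2-SVP; a gap is called only where it is larger than 1.0 kcal/mol; the zero of both barriers is the separated molecules.

At B3LYP-D3(BJ)/def2-SVP the calculation gives 19.3 kcal/mol for the methoxymethyl member and 21.7 kcal/mol for the methyl member, a gap of 2.4 kcal/mol with the methoxymethyl member as the lower.

The methoxymethyl member's barrier stands at 23.0 kcal/mol and the methyl member's at 25.2 kcal/mol at B3LYP-D3(BJ)/def2-TZVP; the methoxymethyl member's is the lower by 2.2 kcal/mol.

The methoxymethyl member's barrier moves by +3.7 kcal/mol from B3LYP-D3(BJ)/def2-SVP to B3LYP-D3(BJ)/def2-TZVP, the methyl member's by +3.5 kcal/mol; with its sign, as the methyl member's barrier less the methoxymethyl member's, the gap reads +2.4 kcal/mol and then +2.2 kcal/mol: a move of 0.2 kcal/mol.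

Among 509 counted pairs that 516 reactions of the class form, the median size of a barrier's move is 3.8 kcal/mol, that of a gap's move 0.3 kcal/mol; 0.9 kcal/mol or less is the move of eight gaps in ten; counted over the 357 pairs whose gap is called at B3LYP-D3(BJ)/def2-SVP: the same order at B3LYP-D3(BJ)/def2-TZVP in 334, the other order in 1, too close to call in 22; this pair is among those counted.

If a further pair of this class is in question, the gap at B3LYP-D3(BJ)/def2-TZVP is usually found within 0.9 kcal/mol of the gap at B3LYP-D3(BJ)/def2-SVP; the barriers themselves move at least twice as far: 3.8 kcal/mol in the median against 0.3 kcal/mol; these numbers leave aside how near either level comes to the truth.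

This pair's gap moves by 0.2 kcal/mol, within the allowance of 0.9 kcal/mol; and the order stands: the lower barrier is the methoxymethyl member's at B3LYP-D3(BJ)/def2-SVP and at B3LYP-D3(BJ)/def2-TZVP.

How often such an estimate holds was counted on some computed cases of the class; for further cases it may hold less often.

The members are compared by their exo transition states, and the endo ones are left out.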